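Student: How near can somebody come to the barrier and the geometry of this cycloaddition from the drawings alone?

Take stock of what the forecaster had in hand. It saw the two reactants, the product, the list of bonds that change, the method and the medium. It saw no energy, no length and no bond order from the calculation. The whole reaction is `C[C:5](=[CH2:9])[C:1](C)=[O:4].C1C[CH:2]=[CH:3]O1>>C[C:5]1=[C:1](C)[O:4][C@H:3]2OCC[C@H:2]2[CH2:9]1`, and partner A is `[CH2:9]=[C:5](C)[C:1](C)=[O:4]`, which bears C1, O4, C5 and C9, and partner B is `[CH:2]1=[CH:3]OCC1`, which bears C2 and C3. The drawings say this much. C9-C2 forms and O4-C3 forms. C9-C5 drops to a single bond, C1-O4 drops to a single bond, C2-C3 drops to a single bond, and C5-C1 rises to a double bond. The reacting atoms make a ring of six atoms at the transition state, and the approach treated is the exo one.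

Now the reasoning. The forecaster pictured the enone as an electron-poor four-atom unit and the cyclic enol ether as an electron-rich two-atom unit. It reasoned that the ring oxygen would concentrate electron density on C2, and that C3 could carry positive character. The forecaster concluded that C2 would reach for the methylene carbon C9 while O4 would close onto C3. The carbon-carbon bond was therefore expected to be the more developed of the two at the transition state, and the carbon-oxygen contact was expected to be clearly the longer one. For the barrier, the forecaster reasoned that organising two partners would stay costly even when one starts from their complex, so it expected the climb typical of an uncatalysed reaction of this kind. The forecaster thought that averaging the two forming bonds would give a middling stage of bond formation, so it guessed a central transition state.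

With that on record, we can go through the computed saddle point one item at a time. It is a proper saddle point, with a single imaginary frequency of 499i cm-1. The carbon-carbon distance comes out of the optimised structure as C9-C2 measuring 2.01 Å at the transition state. On that length, the forecast of 2.08 Å for C9-C2 was 0.07 Å too long, which counts as a hit. The second forming bond has O4-C3 measuring 2.30 Å. The forecast of 2.55 Å for O4-C3 was 0.25 Å too long.

Next comes the energy, and a convention is needed for it: unless something else is named, an energy here is a free energy (harmonic, 1 M) at ωB97M-V/def2-TZVP on geometries from B3LYP-D3(BJ)/def2-SVP in the gas phase, and a barrier is counted from the complex of the two partners. The calculation finds a barrier in free energy (harmonic, 1 M) above the complex of the two partners at ωB97M-V/def2-TZVP//B3LYP-D3(BJ)/def2-SVP in the gas phase that comes to 31.2 kcal/mol. As for the height, the blind forecast of 29.0 kcal/mol for the barrier in free energy (harmonic, 1 M) above the complex of the two partners at ωB97M-V/def2-TZVP//B3LYP-D3(BJ)/def2-SVP in the gas phase was 2.2 kcal/mol too low.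

What remains is where the saddle point lies between reactants and product. One more definition is needed here: by bond order is meant the Wiberg bond order in the IAO basis, by charge the IAO charge, at B3LYP-D3(BJ)/def2-SVP. For the carbon-carbon bond, C9-C2 stands at 49% of its change in bond order at the transition state, and for its partner, O4-C3 stands at 22% of its change in bond order. Over both, the two forming bonds have made 35% of their change in bond order on average. Regarding position along the path, the blind forecast that the transition state would be central does not hold: this is an early transition state.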